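The forecaster could see the structures, the bonds that change, the level and the medium. It could see no energy, no length and no charge from the calculation.

The reaction as drawn is `C[C:6](=[O:2])/[CH:5]=[CH:9]/C(F)(F)F.C1C[CH:4]=[CH:1]O1>>C[C:6]1=[CH:5][C@H:9](C(F)(F)F)[C@H:4]2CCO[C@H:1]2[O:2]1`.

As drawn, from left to right, this step is a hetero-Diels-Alder reaction of a heterodiene with an alkene.

Partner A is `C[C:6](=[O:2])/[CH:5]=[CH:9]/C(F)(F)F`, which bears O2, C5, C6 and C9, and partner B is `[CH:4]1=[CH:1]OCC1`, which bears C1 and C4.

What do the drawings give? In partner A, C6 carries the methyl group and O2, C5 joins C6 to C9, and C9 carries the trifluoromethyl group. In partner B, C1 is bonded to the ring oxygen, and the ring has five atoms. Two bonds form, C9-C4 and O2-C1. The product holds a new ring of six atoms: O2, C1, C4, C9, C5 and C6. C5-C6 rises to a double bond, and C9-C5, C6-O2 and C4-C1 each drop to a single bond.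

What could be reasoned from that alone? The forecaster reasoned that the trifluoromethyl group and the carbonyl group would lower the acceptor orbital of partner A. The forecaster reasoned that the ring oxygen would keep the donor orbital of partner B high. The forecaster concluded that the gap between those orbitals would be small, and it reasoned that this gap would fix the height of the barrier.

And the two new bonds? The forecaster reasoned that C4 would be the nucleophilic end of partner B. It reasoned that C9 would be the electrophilic carbon of partner A. C4 should then attack C9 first, and C9-C4 should be the shorter bond at the saddle point. The forecaster thought that O2 would be a weak nucleophile and that O2-C1 would stay the longer bond.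

And the look of the saddle point? The forecaster judged that one advanced bond and one unformed bond would leave the geometry close to the reactants. The forecaster concluded that the transition state would be early.

How long are the two bonds in the optimised saddle point? The calculation places C9-C4 at 2.10 Å at the transition state. The forecast of 2.08 Å for C9-C4 was 0.02 Å too short, which counts as a hit. The same structure has O2-C1 at 2.29 Å. The forecast of 2.55 Å for O2-C1 was 0.26 Å too long. The path closes with C9-C4 at 1.54 Å at the product end of the path and O2-C1 at 1.43 Å.

How far have the bonds come? By bond order is meant the Wiberg bond order in the IAO basis, by charge the IAO charge, at B3LYP-D3(BJ)/def2-SVP. Within the old framework the saddle point has a bond order of 1.29 for C5-C6 at the transition state, a bond order of 1.41 for C9-C5 and a bond order of 1.55 for C6-O2. The bond order of C9-C4 at the transition state, 0.44, is larger than that of O2-C1, 0.19. C9-C4 has made 45% of its change in bond order at the transition state, and O2-C1 has made 21% of its change in bond order. The two forming bonds have made 33% of their change in bond order on average. Along the path the bonds change in one stage. The blind forecast that the transition state would be early holds: this is an early transition state.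

Which way does charge go between the partners? Partner A has taken up 0.29 e of charge at the transition state, and partner B has given up 0.29 e of charge at the transition state. On the new carbon-oxygen link, the path runs from O2 with a charge of -0.41 e at the reactant end of the path to O2 with a charge of -0.48 e at the transition state. Its other atom goes from C1 with a charge of 0.05 e at the reactant end of the path to C1 with a charge of 0.17 e at the transition state.

What remains is the energy. Unless something else is named, barriers are counted from the complex of the two partners and given in electronic energy, in the gas phase, at ωB97M-V/def2-TZVP//B3LYP-D3(BJ)/def2-SVP. This step's numbers are for its exo transition state. On the orbital side, partner A brings the LUMO of partner A at -2.4 eV at B3LYP-D3(BJ)/def2-SVP, and partner B brings the HOMO of partner B at -5.8 eV at B3LYP-D3(BJ)/def2-SVP. The gap from the HOMO of partner B to the LUMO of partner A at B3LYP-D3(BJ)/def2-SVP, 3.4 eV, is smaller than the gap from the HOMO of partner A to the LUMO of partner B at B3LYP-D3(BJ)/def2-SVP, 8.2 eV.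

What does it cost to bend the partners into their shapes at the saddle point? The electronic distortion energy of partner A at B3LYP-D3(BJ)/def2-SVP in the gas phase, 18.9 kcal/mol, is larger than that of partner B, 8.8 kcal/mol. Against that cost stands an electronic interaction energy of -16.9 kcal/mol between the two distorted partners at the transition state at B3LYP-D3(BJ)/def2-SVP in the gas phase.

Where does the path end? The step comes to a reaction energy of -27.6 kcal/mol in electronic energy between the minima at the two ends of the path at ωB97M-V/def2-TZVP//B3LYP-D3(BJ)/def2-SVP in the gas phase.

How high is the climb to the saddle point? The barrier in electronic energy above the complex of the two partners in the gas phase, always with the saddle point and the minima on both sides as optimised at B3LYP-D3(BJ)/def2-SVP, comes to 20.9 kcal/mol at B3LYP-D3(BJ)/def2-SVP, 24.7 kcal/mol at M06-2X/6-31G(d), 26.2 kcal/mol at M06-2X/def2-TZVP, 24.8 kcal/mol at ωB97X-D/def2-SVP and 26.5 kcal/mol at ωB97M-V/def2-TZVP. The blind forecast of 13.5 kcal/mol for the barrier in electronic energy above the complex of the two partners at ωB97M-V/def2-TZVP//B3LYP-D3(BJ)/def2-SVP in the gas phase was 13.0 kcal/mol too low.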